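Notes to self on this step. Start at the reactant end of the path, with every bond still as drawn in `CC[CH2:3][c:9]1[n:7][o:5][c:2](=O)[o:1]1`. The whole step with its labels is `CC[CH2:3][c:9]1[n:7][o:5][c:2](=O)[o:1]1>>CC[CH2:3][N:7]=[C:9]=[O:1].O=[C:2]=[O:5]`. As drawn, from left to right, this step is a loss of carbon dioxide from a dioxazolone to an isocyanate (the Lossen type).

The reactant is a five-membered ring of two carbons, two oxygens and one nitrogen, with a propyl chain on one ring carbon and a carbonyl oxygen on the other. Walking round the ring: C9 is bonded to N7, N7 to O5, O5 to C2, C2 to O1, and O1 back to C9. C9 carries the propyl chain through C3, the methylene end of that chain. The rest of the chain is an ethyl group on C3, and none of its bonds stands among those that change. C2 carries the carbonyl oxygen outside the ring; that oxygen has no label and stays on C2 through to the product. N7 bears no substituent: its neighbours are C9 and O5, both in the ring. O5 and O1 are ring oxygens with two ring neighbours each.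

Now what has to happen. One ring gives two molecules: `CC[CH2:3][N:7]=[C:9]=[O:1]`, which is propyl isocyanate, and `O=[C:2]=[O:5]`, which is carbon dioxide. One bond forms: C3-N7, the new bond that puts the propyl chain on nitrogen. Three bonds break. C3-C9 breaks, and that takes the chain off the ring carbon. N7-O5 breaks, and C2-O1 breaks: these are two cuts through the ring, and they leave it in two pieces. One piece is the row N7, C9, O1, with C3 now on nitrogen. The other is C2 with O5 and its carbonyl oxygen. Inside those pieces, C9-O1 rises to a double bond, and O5-C2 rises to a double bond. C9 ends with two neighbours, N7 and O1, and C2 ends with two neighbours, O5 and the carbonyl oxygen.

The question for the path: at the saddle point, how far have these four bonds come, C3-N7 forming and the other three breaking?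

At B3LYP-D3(BJ)/def2-SVP in the gas phase: electronic energies, counted from the minimum at the reactant end of the path; a bond's progress is the share made of its change in Wiberg bond order between the path's two ends. The barrier comes to 38.5 kcal/mol, the reaction energy to -44.7 kcal/mol. The saddle point has C3-N7 at 2.19 Å (bond order 0.15), C3-C9 at 1.57 Å (bond order 0.82), N7-O5 at 1.94 Å (bond order 0.34) and C2-O1 at 2.20 Å (bond order 0.17). 46%: so far, on the mean, the four forming and breaking bonds have come at the saddle point; over 206 steps of the class, computed alike, the median is 45%, and the middle eight tenths run from 44% to 46%: this step lies at the upper edge of that span, within a point of its end. Halved at the median of their reaction energies, -46.1 kcal/mol, these steps show a median of 45% at the saddle points of the more downhill half and of 45% in the other half: within a point of each other: in this class the two halves do not part; this step is of the less downhill half. Over 116 classes computed alike the classes' saddle points lie at a median of 27% in the most downhill third of the classes, by their median reaction energies (-107.7 kcal/mol to -31.9 kcal/mol), of 40% in the middle third and of 51% in the third at the uphill end (-6.0 kcal/mol to +37.8 kcal/mol); this step's class, at -46.1 kcal/mol, stands in the first third; for related steps textbooks know this direction, the more downhill the earlier the saddle point, as the Hammond postulate. In this step's class the bonds have come within one point of the class's median in eight of ten or more of the steps: so much to allow for on a next step of the class.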